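Start with what is drawn. The reactant `[H]/N=[C:6](\C)[C@H:9](O)[C:5](N)=[O:4]` has a central carbon, C9, that bears a hydroxyl group and one hydrogen, and it sits between two unsaturated carbons. On one side is C6, the carbon of an imine group that also carries a methyl group. On the other side is C5, the carbon of a primary amide, double-bonded to O4 and bearing an amino group. In the product `[H]/N=[C:6](\C)[O:4]/[C:5](N)=[CH:9]/O` the imine carbon has moved. C6-O4 forms and C9-C6 breaks. In the same step C9-C5 rises to a double bond, and C5-O4 drops to a single bond. The hydroxyl group stays on C9 and the amino group stays on C5. The four reacting atoms C6, C9, C5 and O4 form a ring of four atoms at the transition state.

What would one make of this from the structures alone? The forecaster reasoned that the imine carbon could accept a lone pair from the amide oxygen, and that the amino group would push electron density onto that oxygen. It therefore expected C6-O4 to change before C9-C6. From that ordering the forecaster inferred that the path would run in two stages, with the new bond expected to tighten and the old one expected to let go afterwards. The forecaster judged reactant and product to be neutral closed-shell molecules of like kind, so it expected a central transition state. For the height of the climb, the forecaster argued that a carbon shifting across a four-membered array would be costly, since the migrating carbon would have to be partly bonded to both ends with poor overlap.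

Now to the computed path, with two conventions stated beforehand. For everything that follows, energies are given in electronic energy at B3LYP-D3(BJ)/def2-SVP in the gas phase, unless something else is named, and a barrier is counted from the minimum at the reactant end of the path. Also, the charges are IAO charges and the bond orders are of Wiberg's kind, in the IAO basis.

The place to look is the migrating carbon C6 and its two partners, O4 and C9. In the calculation, at 1% of the stretch of the path in which the bonds change the electronic energy at B3LYP-D3(BJ)/def2-SVP in the gas phase is 23.4 kcal/mol above the minimum at the reactant end of the path, with C6-O4 at 2.27 Å (bond order 0.04), C9-C6 at 1.66 Å (0.89).

Next, look at the same two distances at the top of the profile. Here the transition state lies at 60% of the stretch of the path in which the bonds change. For that point the calculation finds that at 60% of the stretch of the path in which the bonds change the electronic energy at B3LYP-D3(BJ)/def2-SVP in the gas phase is 70.6 kcal/mol above the minimum at the reactant end of the path, with C6-O4 at 1.72 Å (bond order 0.53), C9-C6 at 2.06 Å (0.42).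

How do the two bonds compare at that point? At the transition state, C9-C6 and C6-O4 are about equally far along. Along the path, C9-C6 is half changed at 56% of the stretch of the path in which the bonds change, and C6-O4 is half changed at 58% of that stretch. Turning to the sequence: the blind forecast that C6-O4 would change before C9-C6 along the path stays open: the calculation does not settle it. The forecast that the path would run in two stages does not hold: the path has a single stage. On where the saddle point sits, the forecast that the transition state would be central holds: judged by how far the bond changes have come, the transition state is central.

That leaves the height of the climb. The path's own profile has a barrier of 70.6 kcal/mol in electronic energy above the minimum at the reactant end of the path at B3LYP-D3(BJ)/def2-SVP in the gas phase. A single-point energy on the same geometries yields a barrier of 72.5 kcal/mol in electronic energy above the minimum at the reactant end of the path at ωB97M-V/def2-TZVP//B3LYP-D3(BJ)/def2-SVP in the gas phase. As for the number, the blind forecast of 52.0 kcal/mol for the barrier in electronic energy above the minimum at the reactant end of the path at B3LYP-D3(BJ)/def2-SVP in the gas phase lies 18.6 kcal/mol under the calculated value.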